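`F[B-:3](F)([CH2:9][CH:7]=[CH2:8])[N+:1](CC1CCC1)=[CH2:4]`

Question: how high is the barrier of the step drawn below, and how does that number depend on the kind of energy in which it is quoted?

In the reactant, B3 carries a formal negative charge, two fluorines and an allyl group bound through C9, whose chain runs on to C7 and the terminal methylene carbon C8. Next to boron stands N1, with a formal positive charge, a cyclobutylmethyl group and a double bond to the methylene carbon C4. Drawn with labels, the step is `F[B-:3](F)([CH2:9][CH:7]=[CH2:8])[N+:1](CC1CCC1)=[CH2:4]>>F[B:3](F)[N:1](CC1CCC1)[CH2:4][CH2:8][CH:7]=[CH2:9]`. The step drawn here, read from left to right, is a transfer of the allyl group from boron to the imine carbon within the adduct of an allylborane with an imine, over a ring of six, giving an aminoborane. Read from the two sides, C8-C4 forms and C9-B3 breaks, while C7-C9 rises to a double bond, and C8-C7 and N1-C4 each drop to a single bond. At the saddle point in the calculation, the reacting atoms make a ring of six atoms in a boat shape.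

How high does this saddle point stand above the reactant, and does the figure stay put on the way from the bare electronic energy to the kinds of energy built on it? Throughout, the level is ωB97M-V/def2-TZVP//B3LYP-D3(BJ)/def2-SVP in the gas phase, the energies are given in electronic energy and a barrier is counted from the reactant at its lowest located minimum, unless something else is named.

The bare electronic energy supplies the starting value, a 16.4 kcal/mol barrier at ωB97M-V/def2-TZVP//B3LYP-D3(BJ)/def2-SVP in the gas phase, in electronic energy, above the reactant at its lowest located minimum. The next term brings a 16.4 kcal/mol barrier at ωB97M-V/def2-TZVP//B3LYP-D3(BJ)/def2-SVP in the gas phase, in electronic energy with zero-point energy, above the reactant at its lowest located minimum. At B3LYP-D3(BJ)/def2-SVP in the gas phase, electronic energy with zero-point energy in place of electronic energy moves the barrier, counted from the reactant at its lowest located minimum, by 0.0 kcal/mol: the two values count as about the same.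

The enthalpy of activation is the enthalpy of the transition state minus that of the reactant, each with its zero-point and thermal terms. Here the step has a 15.8 kcal/mol barrier at ωB97M-V/def2-TZVP//B3LYP-D3(BJ)/def2-SVP in the gas phase, in enthalpy, above the reactant at its lowest located minimum. At B3LYP-D3(BJ)/def2-SVP in the gas phase, enthalpy in place of electronic energy moves the barrier, counted from the reactant at its lowest located minimum, by 0.6 kcal/mol: the two values count as about the same.

Free energy is the next kind, and the calculation arrives at a 17.5 kcal/mol barrier at ωB97M-V/def2-TZVP//B3LYP-D3(BJ)/def2-SVP in the gas phase, in free energy (harmonic, 1 atm), above the reactant at its lowest located minimum. At B3LYP-D3(BJ)/def2-SVP in the gas phase, free energy (harmonic, 1 atm) in place of electronic energy raises the barrier, counted from the reactant at its lowest located minimum, by 1.1 kcal/mol. The treatment of low modes is the next choice, and the step then has a 17.3 kcal/mol barrier at ωB97M-V/def2-TZVP//B3LYP-D3(BJ)/def2-SVP in the gas phase, in free energy (low modes after Grimme, 1 atm), above the reactant at its lowest located minimum. At B3LYP-D3(BJ)/def2-SVP in the gas phase, free energy (low modes after Grimme, 1 atm) in place of electronic energy moves the barrier, counted from the reactant at its lowest located minimum, by 0.9 kcal/mol: the two values count as about the same. The last choice is the standard state, and the harmonic treatment there carries a 17.5 kcal/mol barrier at ωB97M-V/def2-TZVP//B3LYP-D3(BJ)/def2-SVP in the gas phase, in free energy (harmonic, 1 M), above the reactant at its lowest located minimum. The treatment of low modes there carries a 17.3 kcal/mol barrier at ωB97M-V/def2-TZVP//B3LYP-D3(BJ)/def2-SVP in the gas phase, in free energy (low modes after Grimme, 1 M), above the reactant at its lowest located minimum.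

Where does the step lead? The path shows a -25.4 kcal/mol reaction energy at B3LYP-D3(BJ)/def2-SVP in the gas phase, in electronic energy, between the minima at the two ends of the path. It also shows a -26.1 kcal/mol reaction energy at ωB97M-V/def2-TZVP//B3LYP-D3(BJ)/def2-SVP in the gas phase, in electronic energy, between the minima at the two ends of the path.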